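Which bonds change in this step, between which labelled atoms, and what sits at those atoms? In `[CH:5]#[N+:7][NH-:8].CC[C:3](C)=[CH2:9]>>CC[C@:3]1(C)[CH:5]=[N:7][NH:8][CH2:9]1`, C5 and N8 each carry one hydrogen, C9 carries two hydrogens, and C3 carries a methyl group and an ethyl group. As drawn, from left to right, this step is a 1,3-dipolar cycloaddition of a nitrile imine to an alkene. The nitrile imine has C5-N7 as a triple bond, a formal positive charge on N7 and a formal negative charge on N8. The alkene has C3-C9 as its double bond. Two bonds form, C5-C3 and N8-C9. C3-C9 drops to a single bond. C5-N7 is a double bond in the product, which carries no formal charge. The product is a five-membered ring of C3, C5, N7, N8 and C9, drawn with one configuration at C3. The structures are the gas-phase ones throughout, and a solvent model is laid on them in single-point calculations; barriers are heights above the separated molecules; one level serves throughout, B3LYP-D3(BJ)/def2-SVP, and the energies are electronic. This step's barrier is 8.2 kcal/mol in the gas phase and 10.6 kcal/mol in a conductor-like polarizable continuum model of acetonitrile: the change of medium shifts the barrier by +2.4 kcal/mol. Across the 217 steps counted in this class, this change of medium moves the barrier by +2.2 kcal/mol in the median; +1.4 kcal/mol to +3.0 kcal/mol covers eight of ten steps; this step is one of the counted; it lies within that span. For a further step that belongs to this class, its barrier in the gas phase plus 2.2 kcal/mol stands for the one in the conductor-like model of acetonitrile, the margin being 0.8 kcal/mol, the span's greatest distance from the median; the margin is as wide as the shift scatters in the class and says nothing of a model's accuracy. Carried out on this step, the rule gives 8.2 kcal/mol plus 2.2 kcal/mol, that is 10.4 kcal/mol; the barrier computed in the conductor-like model of acetonitrile is 10.6 kcal/mol, and that leaves 0.2 kcal/mol, inside the margin; the barrier in the gas phase, left as it is, lies 2.4 kcal/mol from the value computed in the conductor-like model of acetonitrile.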